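The groups at the reacting atoms come straight off the drawing of `C[c:10]1[n:3][cH:8][cH:2][n:7][n:5]1.FC(F)(F)[CH:1]=[CH2:9]>>C[C@:10]12[N:3]=[CH:8][C@H:2]([N:7]=[N:5]1)[CH2:9][C@H:1]2C(F)(F)F`. On the ring, C10 carries a methyl group and stands between two ring nitrogens, N3 and N5. Opposite it, C2 carries a hydrogen and stands between the ring nitrogen N7 and the ring carbon C8, and C8 carries a hydrogen of its own. On the alkene, C1 carries a trifluoromethyl group and a hydrogen, and C9 is a methylene end with two hydrogens.

The ring partner, `C[c:10]1[n:3][cH:8][cH:2][n:7][n:5]1`, is a six-membered ring of three nitrogens and three carbons, with the methyl group as its one substituent. N5 and N7 are bonded to each other, and N3 stands apart from them on the other side of C10. The alkene partner, `C=CC(F)(F)F`, has two alkene carbons, with the trifluoromethyl group on one of them.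

The step drawn here, read from left to right, is a Diels-Alder reaction of an azine with an alkene.

Two bonds form, both between the partners. C10-C1 joins the ring carbon with the methyl group to the alkene carbon with the trifluoromethyl group. C2-C9 joins the opposite ring carbon to the methylene end. No bond breaks outright, and every other change is one of bond order. C1-C9 drops to a single bond. Four ring bonds of the azine, C10-N5, C10-N3, N7-C2 and C8-C2, each drop to a single bond. N5-N7 rises to a double bond, and N3-C8 rises to a double bond.

The product, `C[C@@:10]12[N:3]=[CH:8][C@@H:2]([CH2:9][C@H:1]1C(F)(F)F)[N:7]=[N:5]2`, is a cage with C10 and C2 as its two bridgeheads. Three bridges of two atoms each link them: N5 and N7, N3 and C8, and C1 and C9. No atom is lost, so both partners end up whole in this one molecule. C10 now carries the methyl group and three ring bonds, and it has no hydrogen. The methyl group and the trifluoromethyl group sit on neighbouring carbons, C10 and C1. C9 keeps its two hydrogens and stands between C1 and C2.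

A bond's progress is the share made of its change in Wiberg bond order from end to end of the path; the energies, electronic, in the gas phase, at B3LYP-D3(BJ)/def2-SVP, count from the complex of the two partners.

The barrier comes to 23.8 kcal/mol, the reaction energy to -9.3 kcal/mol.

At the saddle point C10-C1 measures 2.23 Å (bond order 0.36) and C2-C9 measures 2.05 Å (bond order 0.44).

There the two forming bonds have come 42% of their way on the mean; in its class, 210 steps computed alike, the median is 42% and eight of ten lie between 39% and 44%: this step lies inside that span.

These steps split at their median reaction energy, -7.0 kcal/mol: the more downhill half has its saddle points at a median of 41%, the other half at 43%: in this class the bonds have come less far at the saddle points of the more downhill steps; this step is of the more downhill half.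

Its class beside two others computed alike, in the order of their median reaction energies; each gives that median and the median of how far the bonds have come at the saddle points: 233 steps of the kind a 1,3-dipolar cycloaddition of a diazo compound to an alkyne: -44.0 kcal/mol, 27%; 90 steps of the kind a [3,3]-sigmatropic rearrangement of an allylic imidate to an amide (the Overman type): -19.1 kcal/mol, 45%; this step's own class, 210 steps: -7.0 kcal/mol, 42%.

Eight of ten or more of the steps of this step's class keep within 3 points of its median; allow for as much on a next step of the class; less far the more downhill that next step is. At the more reliable ωB97M-V/def2-TZVP the median reaction energy for this step's class would be about -13 kcal/mol in place of -7.0 kcal/mol.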